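Problem. Ethane and an N-methyl-N-hydroxy carbamic acid exchange partners: `C[CH3:2].C[N:7](O)[C:8](=O)O>>C[N:7](O)[CH2:2]C.O=[CH:8]O`. How high is the barrier, and which of the two forming bonds, C8-H2 or N7-C2, is further along at the transition state? The RGD1 data set reports no path followed from this saddle point at a DFT level; it assigned the saddle point to this reaction with a trained classifier. The saddle point and the energies are the set's: electronic energies at B3LYP-D3/TZVP in the gas phase, each side as the set optimised it, each molecule on its own. Ours, at B3LYP-D3(BJ)/def2-SVP on the set's geometries, are the bond orders (Wiberg, IAO basis) and the IAO charges.

Solution. What has to be known at the start is which bonds change. In the reactants H2 sits on C2 of ethane and N7 is bonded to the carboxyl carbon C8. In the products N7 carries the ethyl group and C8 carries the former H2. C2-H2 breaks and N7-C8 breaks, while C8-H2 forms and N7-C2 forms. The four reacting atoms make a ring of four at the transition state.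

What would one say about the height from the structures alone? The forecaster reasoned that the carbon-hydrogen bond of an unactivated alkane is strong and unpolarised. It reasoned that the nitrogen lone pair is partly shared with the carbonyl group, so that the nitrogen-carbon bond should resist stretching. The small ring was expected to allow only poor orbital overlap, and a very high barrier was expected. The forecaster pictured the breaking carbon-hydrogen bond as considerably stretched but not broken. It thought the new carbon-nitrogen contact would still be long, since its formation should come behind the hydrogen shift.

How high, then? The calculation finds a barrier of 91.5 kcal/mol above the separate reactants. On this height, the blind forecast of 82.0 kcal/mol for the barrier was 9.5 kcal/mol too low. What do the products cost? The two sides differ by a 16.8 kcal/mol reaction energy. The way back has a 74.7 kcal/mol reverse barrier above the separate products.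

How stretched is the ring? The optimised saddle point has 1.17 Å for C8-H2 and 2.37 Å for N7-C2 and 1.86 Å for C2-H2 and 1.55 Å for N7-C8 at the transition state. The forecast of 1.40 Å for C2-H2 was 0.46 Å too short. For the nitrogen contact, the forecast of 2.10 Å for N7-C2 was 0.27 Å too short.

How far has each forming bond come? In shares of bond order, C8-H2 has made 80% of its change in bond order, and N7-C2 has made 31% of its change in bond order.

The answer: a barrier of 91.5 kcal/mol above the separate reactants at B3LYP-D3/TZVP; C8-H2 further along than N7-C2 at the transition state.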